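Difluoromethyl member: `[CH:8]#[CH:3].FC(F)[S:9][OH:1]>>FC(F)[S@@:9]([CH:3]=[CH2:8])=[O:1]`. 3-pyridyl member: `[CH:8]#[CH:3].c1cncc([S:9][OH:1])c1>>c1cncc([S@:9]([CH:3]=[CH2:8])=[O:1])c1`. The two reactions drawn here belong to one class: read from left to right, each is a syn addition of a sulfenic acid to an alkyne over five centres, giving the vinyl sulfoxide.

Same in both: the alkyne partner is ethyne, with C3 and C8 joined by a triple bond and one hydrogen on each. The other partner is a sulfenic acid, where S9 carries the hydroxyl oxygen O1, and O1 carries H1. Two bonds form and one breaks: C3-S9 and C8-H1 form, O1-H1 breaks. C8-C3 is drawn triple on the left and double on the right. The link between sulfur and oxygen is drawn single on the left and double on the right. One thing differs: the group on S9, an atom that gains a bond in the reaction. In the difluoromethyl member that group is a carbon bearing two fluorines and a hydrogen, bonded directly to S9. In the 3-pyridyl member it is a pyridine ring, bonded to S9 through a ring carbon. That ring has six atoms, and one carbon lies between its nitrogen and the carbon bearing sulfur. Each product is a vinyl sulfoxide: S9 holds O1 as the sulfoxide oxygen, the vinyl group through C3, and its original group, while the terminal carbon C8 carries the former H1.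

Both members' barriers are counted from the separated molecules; gaps of 1.0 kcal/mol or less are left uncalled; all barriers here come from one level, B3LYP-D3(BJ)/def2-SVP, in the gas phase; one set of geometries, from B3LYP-D3(BJ)/def2-SVP, serves both kinds of energy, and the harmonic frequencies come from there too; the free energies are for 298.15 K, each molecule taken as an ideal gas at 1 atm; the free energy, unlike the electronic energy, counts that two separate molecules give up free motion to reach one saddle point. For the difluoromethyl member the barrier in electronic energy is 9.6 kcal/mol, for the 3-pyridyl member it is 8.1 kcal/mol: the two lie 1.5 kcal/mol apart, and the 3-pyridyl member has the lower barrier. The difluoromethyl member's barrier stands at 18.3 kcal/mol and the 3-pyridyl member's at 16.8 kcal/mol in free energy; the gap is 1.5 kcal/mol, and the lower barrier is the 3-pyridyl member's. The change from electronic energy to free energy moves the difluoromethyl member's barrier by +8.7 kcal/mol and the 3-pyridyl member's by +8.7 kcal/mol: taken as the 3-pyridyl member's barrier less the difluoromethyl member's, the gap is -1.5 kcal/mol before the change and after, the same to the tenth. Among 274 counted pairs that 197 reactions of the class form, the median size of a barrier's move is 10.3 kcal/mol, that of a gap's move 0.3 kcal/mol; 0.7 kcal/mol or less is the move of eight gaps in ten; among the 119 pairs with a called gap in electronic energy the order is the same in free energy for 101, the other way round for none and too close to call for 18; the count takes in this pair too. With a further pair of the class in view, carry the gap over from electronic energy to free energy unchanged and allow 0.7 kcal/mol, which covers eight cases of ten; a barrier by itself moves by 10.3 kcal/mol in the median, at least twice as far as a gap (0.3 kcal/mol); these numbers leave aside how near the harmonic treatment comes to the truth. Here the gap moves by 0.0 kcal/mol, which is within the allowance of 0.7 kcal/mol; and the order stands: the lower barrier is the 3-pyridyl member's in electronic energy and in free energy.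

How often such an estimate holds was counted on some computed cases of the class; for further cases it may hold less often.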